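What sits on the reacting atoms? The drawing settles that much: `c1cc2c(OCc3c4nonc4ccc3)cccc2c[n:3]1.c1c(ccc([CH2:2][Br:5])c1)F>>c1ccc(COc2c3c(ccc2)c[n+:3](cc3)[CH2:2]c2ccc(F)cc2)c2c1non2.[Br-:5]`. C2 is a methylene carbon that carries Br5 and a benzene ring, and that ring bears a fluorine opposite the point of attachment. N3 is a ring nitrogen with two ring carbons as its only neighbours and no substituent of its own. The ether oxygen stands on the other ring of the fused pair. Two bonds must change: N3-C2 forms and C2-Br5 breaks. The product side holds a ring cation and a bromide anion.

The step is a substitution of halide by a pyridine-type nitrogen.

What could one expect from the structures alone? The forecaster reasoned that two neutral molecules become a cation and an anion here. It thought that only electrostatic attraction could pay for that separation of charge. The transition state should therefore be fairly late. The forecaster judged the benzylic position and the bromide leaving group to be helpful. The para fluorine should have little net effect. The forecaster assumed that attraction between the aromatic partners would lower the electronic barrier. It reasoned that joining two large molecules into one would add an entropy cost on top. The forecaster expected the carbon-bromine bond to be stretched beyond its normal length and the nitrogen-carbon bond to be fairly advanced.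

What are the reference lengths? The computation yields a C2-Br5 separation of 1.97 Å in the path's first minimum and an N3-C2 distance of 1.49 Å at the end of the path.

And the saddle point itself? The computed structure shows lengths of 1.94 Å for N3-C2 and 2.60 Å for C2-Br5 at the saddle point. The forecast of 2.05 Å for N3-C2 is 0.11 Å longer than the calculated value. On the breaking bond, the guess of 2.52 Å for C2-Br5 is 0.08 Å shorter than the calculated value.

How far has each bond changed there, by a second measure? Wiberg bond orders and charges were computed with GFN2-xTB. The same structure carries an N3-C2 bond order of 0.40 at the saddle and a C2-Br5 bond order of 0.40.

Which partner gives electrons? The substrate has given up charge at the transition state, and the fluorobenzyl bromide has taken up charge at the transition state.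

That leaves the question of height.

Behind both geometries and energies stands a neural network potential named OrbMol v2.

For the energies, counting starts at the separate molecules, with gas-phase free energy (Grimme's treatment of low modes, 298 K, 1 atm), except where stated. How high is the step? The calculation arrives at a barrier of 37.0 kcal/mol. The blind forecast of 27.0 kcal/mol for the barrier lies 10.0 kcal/mol under the calculated value. The path started from a single initial conformer. The potential was fitted to ωB97M-V with def2-TZVPD.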